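`CC(=O)[C:8]1=[CH:1][C:7](=O)[C@@H:6]1[Si](C)(C)C>>CC(=O)/[C:8]([CH:1]=[C:7]=O)=[CH:6]\[Si](C)(C)C`

`C[Si](C)(C)[C@@H:6]1[C:7](=O)[CH:1]=[C:8]1C(F)F>>C[Si](C)(C)/[CH:6]=[C:8](\C(F)F)[CH:1]=[C:7]=O`

Read from left to right, both reactions drawn here are of one class: each is an electrocyclic ring opening of a cyclobutenone to a vinylketene.

The single change in constitution between the two structures is the group on C8: an acetyl group in the acetyl member, a difluoromethyl group in the difluoromethyl member. Everything else is drawn alike, except for the two reactants' opposite handedness at C6, which has no bearing on the barriers. Each reactant is a cyclobutenone, a four-membered ring of C6, C7, C1 and C8, with a carbonyl at C7, a ring double bond between C1 and C8, and a trimethylsilyl group and a hydrogen on C6. In both members the one bond that breaks is C7-C6, the ring bond between the carbonyl carbon and the silyl-bearing carbon, and no new connection between atoms forms. The other ring bonds change their order: C1-C8 drops to a single bond, C8-C6 rises to a double bond and C7-C1 rises to a double bond. The varied group stands on neither end of the breaking bond: C8 is bonded to C6, one of those ends, and it is an atom of two bonds that change order. Each product is an open-chain vinylketene, with C1 double-bonded to C7 and C7 double-bonded to the oxygen. C8 carries the acetyl or difluoromethyl group and is double-bonded to C6, which keeps the trimethylsilyl group.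

Both members' barriers are counted from the reactant at its lowest located minimum; no structure is optimised anew for either level: the geometries are those of B3LYP-D3(BJ)/def2-SVP; electronic energy and the gas phase hold for every barrier here; a gap is called only where it is larger than 1.0 kcal/mol.

At M06-2X/def2-TZVP the calculation gives 27.4 kcal/mol for the acetyl member and 28.4 kcal/mol for the difluoromethyl member, a gap of 1.0 kcal/mol: too close to call.

At ωB97M-V/def2-TZVP one finds a barrier of 28.2 kcal/mol for the acetyl member and of 29.3 kcal/mol for the difluoromethyl member, a gap of 1.1 kcal/mol with the acetyl member as the lower.

With the change of level the acetyl member's barrier moves by +0.8 kcal/mol and the difluoromethyl member's by +0.9 kcal/mol; the gap, the difluoromethyl member's barrier less the acetyl member's, goes from +1.0 kcal/mol to +1.1 kcal/mol: a move of 0.1 kcal/mol.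

Among 350 counted pairs that 307 reactions of the class form, a single barrier moves by a median of 0.8 kcal/mol, the gap of a pair by a median of 0.2 kcal/mol, signs left aside; eight of ten gaps keep within 0.4 kcal/mol; 223 of the pairs have a gap that is called at M06-2X/def2-TZVP: at ωB97M-V/def2-TZVP the order is kept in 205 of these, turned round in none and too close to call in 18; this pair is among those counted.

Where a further pair of the class comes in, the gap at ωB97M-V/def2-TZVP is estimated as the gap at M06-2X/def2-TZVP, plus or minus 0.4 kcal/mol in eight cases of ten; against a gap's 0.2 kcal/mol, a barrier's own median move is 0.8 kcal/mol: twice as much or more; the 0.4 kcal/mol comes from the spread of the gaps' moves and holds nothing of the error of either level.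

With 0.1 kcal/mol, the move of this pair's gap lies within the 0.4 kcal/mol that eight of ten keep; at M06-2X/def2-TZVP the two are too close to call; at ωB97M-V/def2-TZVP the acetyl member has the lower barrier.

How often such an estimate holds was counted on some computed cases of the class; for further cases it may hold less often.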